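Question: how high is the barrier for adding `CCC#[N+][O-]` to `O=C1C=CC(=O)C(Br)=C1`, and what does that number depend on?

Read the drawn structures to begin with. In the dipole `CC[C:6]#[N+:1][O-:2]`, C6 carries an ethyl group and is triply bonded to N1, which bears a formal positive charge beside the negatively charged O2. In the ring partner `O=C1C=C(Br)C(=O)[CH:4]=[CH:7]1`, C4 and C7 each carry one hydrogen and each sit next to a carbonyl carbon; the bromine stands on the other double bond of the six-membered ring. C6-C4 forms and O2-C7 forms in the same step, giving `CCC1=NO[C@H]2C(=O)C=C(Br)C(=O)[C@@H]12`. The reacting atoms make a ring of five atoms at the transition state.

The forecaster reasoned that the two neighbouring carbonyl groups and the bromine make the attacked double bond electron-poor, and it reasoned that this should ease the attack compared with a plain alkene. It thought that the dipole bends at small cost, so the climb was expected to stay small. For the reaction energy the forecaster argued that trading two pi bonds for two sigma bonds should release much energy. It thought that losing part of the enedione conjugation and fusing two rings would reduce that release.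

Now the convention: unless something else is named, an energy here is an electronic energy at ωB97M-V/def2-TZVP on geometries from B3LYP-D3(BJ)/def2-SVP in the gas phase, and a barrier is counted from the separated molecules. The saddle point has a barrier in electronic energy above the separated molecules at ωB97M-V/def2-TZVP//B3LYP-D3(BJ)/def2-SVP in the gas phase that comes to 6.3 kcal/mol. On this climb, the blind forecast of 11.0 kcal/mol for the barrier in electronic energy above the separated molecules at ωB97M-V/def2-TZVP//B3LYP-D3(BJ)/def2-SVP in the gas phase lies 4.7 kcal/mol over the calculated value. The product side shows a reaction energy in electronic energy between the separate, relaxed molecules of the two sides at ωB97M-V/def2-TZVP//B3LYP-D3(BJ)/def2-SVP in the gas phase that comes to -41.6 kcal/mol. The blind forecast of -33.0 kcal/mol for the reaction energy in electronic energy between the separate, relaxed molecules of the two sides at ωB97M-V/def2-TZVP//B3LYP-D3(BJ)/def2-SVP in the gas phase lies 8.6 kcal/mol over the calculated value.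

Next, the kind of energy. Zero-point energy is the vibrational energy that a molecule keeps even in its lowest vibrational state. Including it, going from electronic energy to electronic energy with zero-point energy at B3LYP-D3(BJ)/def2-SVP in the gas phase moves the barrier, counted from the separated molecules, by 0.9 kcal/mol, which counts as about the same. As for the enthalpy, going from electronic energy to enthalpy at B3LYP-D3(BJ)/def2-SVP in the gas phase moves the barrier, counted from the separated molecules, by 0.3 kcal/mol, which counts as about the same. For the free energy, going from electronic energy to free energy (harmonic, 1 atm) at B3LYP-D3(BJ)/def2-SVP in the gas phase raises the barrier, counted from the separated molecules, by 14.4 kcal/mol. With the low modes treated separately, the calculation gives a barrier in free energy (low modes after Grimme, 1 atm) above the separated molecules at ωB97M-V/def2-TZVP//B3LYP-D3(BJ)/def2-SVP in the gas phase that comes to 21.3 kcal/mol. Changing the standard state leaves a barrier in free energy (low modes after Grimme, 1 M) above the separated molecules at ωB97M-V/def2-TZVP//B3LYP-D3(BJ)/def2-SVP in the gas phase that comes to 19.4 kcal/mol.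

Finally, the starting point of the count. The two partners can form a complex, and from there the same saddle point has a barrier in electronic energy above the complex of the two partners at ωB97M-V/def2-TZVP//B3LYP-D3(BJ)/def2-SVP in the gas phase that comes to 15.5 kcal/mol. In free energy this zero yields a barrier in free energy (low modes after Grimme, 1 atm) above the complex of the two partners at ωB97M-V/def2-TZVP//B3LYP-D3(BJ)/def2-SVP in the gas phase that comes to 16.9 kcal/mol. At the level of the geometries, counted from the complex of the two partners the barrier in electronic energy at B3LYP-D3(BJ)/def2-SVP in the gas phase is 12.4 kcal/mol higher than counted from the separated molecules. Keep basis-set superposition in mind: with a double-zeta basis, partners that sit close use each other's basis functions, so the complex and the saddle point both come out a few kcal/mol too low relative to the separated molecules.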